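The bonds to be made in `CC(C)O[C:3](=[O:4])[CH:9]=[C:8]=[O:1].C[C:6](CC(F)(F)F)=[O:7]>>CC(C)O[C:3]1=[CH:9][C:8](=[O:1])[O:7][C@@:6](C)(CC(F)(F)F)[O:4]1` are O4-C6 and C8-O7. As drawn, from left to right, this step is a [4+2] cycloaddition of an alpha-oxoketene with a carbonyl compound to a 1,3-dioxin-4-one.

The left side holds two molecules. `CC(C)O[C:3](=[O:4])[CH:9]=[C:8]=[O:1]` is the alpha-oxoketene: C8 carries O1 and C9 by double bonds, and C9, with its one hydrogen, is joined by a single bond to C3, the carbonyl carbon of an isopropyl ester, whose carbonyl oxygen is O4. `C[C:6](=[O:7])CC(F)(F)F` is a ketone: C6, double-bonded to O7, bears a methyl group and a methylene that carries the trifluoromethyl group. The right side holds one molecule, `CC(C)O[C:3]1=[CH:9][C:8](=[O:1])[O:7][C@@:6](C)(CC(F)(F)F)[O:4]1`, with a six-membered ring made of C3, C9, C8, O7, C6 and O4. Four of these ring atoms come from the alpha-oxoketene and two from the ketone.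

Among the bonds already present, O4-C3 drops to a single bond, C6-O7 drops to a single bond, C9-C8 drops to a single bond, and C3-C9 rises to a double bond. What is gone on the product side is the second bond in each of three double bonds; no pair of bonded atoms comes apart. In the product, C8 is the carbonyl carbon of the ring, bonded to C9 and O7. C3 bears two oxygens, O4 and the isopropoxy oxygen, and stands in the ring's carbon-carbon double bond. C6 now bears four different groups: O4, O7, the methyl group and the methylene. It is a stereocentre, drawn in one configuration.

By reaction energy is meant the difference between the separate, relaxed molecules of the two sides; the energies are electronic, in the gas phase; only the level of the energy changes: the geometries are those of B3LYP-D3(BJ)/def2-SVP. At B3LYP-D3(BJ)/def2-SVP this step's reaction energy is -18.9 kcal/mol; at B3LYP-D3(BJ)/def2-TZVP it is -10.0 kcal/mol; that is a shift of +8.9 kcal/mol. Over 473 counted steps of this class, shifts run from +6.4 kcal/mol to +9.2 kcal/mol in eight cases of ten, with a median of +7.6 kcal/mol; among those counted, this step lies inside that span. With a further step of this class in hand, the class's rule gives its reaction energy at B3LYP-D3(BJ)/def2-TZVP as the one at B3LYP-D3(BJ)/def2-SVP plus 7.6 kcal/mol; the margin is 1.6 kcal/mol (how far the span above reaches from its median); such a margin covers the move from one level to the other and says nothing of the error left at the second. This step by the rule: -18.9 kcal/mol plus 7.6 kcal/mol comes to -11.3 kcal/mol, where B3LYP-D3(BJ)/def2-TZVP gives -10.0 kcal/mol; the difference, 1.3 kcal/mol, is inside the margin. This step's reaction energy is better taken from ωB97M-V/def2-TZVP, which on the same geometries gives -16.3 kcal/mol.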